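`CC(C)[N:7]=[N+:5]=[N-:2].FC(F)(F)C[C:3]#[CH:4]>>CC(C)[n:7]1[n:5][n:2][cH:4][c:3]1CC(F)(F)F`

`CC(C)[N:7]=[N+:5]=[N-:2].c1coc(C[C:3]#[CH:4])n1>>CC(C)[n:7]1[n:5][n:2][cH:4][c:3]1Cc1ncco1`

The pair shown is made of two reactions of a single class: from left to right as drawn, a 1,3-dipolar cycloaddition of an azide to an alkyne each time.

The single change between the two structures is one group: the trifluoromethyl member carries a trifluoromethyl group where the oxazol-2-yl member carries an oxazol-2-yl ring. On the left-hand side of each reaction stand two molecules, isopropyl azide and a terminal alkyne. In the azide the isopropyl group is bonded to N7, and the chain runs on through N5 to N2. In the alkyne, C4 is the terminal carbon with its hydrogen, and C3 is the inner carbon, bonded to a methylene carbon. On the right-hand side stands one molecule, a triazole, a ring of five atoms with three nitrogens and two carbons. In both members the right-hand side has two bonds that the left-hand side lacks: N7-C3 and N2-C4. The ring runs N7, N5, N2, C4, C3 and back to N7. No bond between two atoms breaks as drawn, but the triple bond between C3 and C4 is gone, and so is the open azide chain. On both sides the changed group is bonded to the methylene carbon, and this carbon is bonded to C3: the group stands further off, separated from C3 by that one carbon.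

One definition serves both members: right-hand side less left-hand side, taken between the separate, relaxed molecules of the two sides; the same structures, those optimised in the gas phase, are used in both media; neither the kind of energy nor the level changes: each number is an electronic reaction energy at B3LYP-D3(BJ)/def2-SVP; lower means more negative or less positive, and a lower member is named only where the two differ by more than 1.0 kcal/mol. For the reaction energy in the gas phase the calculation returns -76.7 kcal/mol for the trifluoromethyl member and -78.1 kcal/mol for the oxazol-2-yl member, so that the oxazol-2-yl member lies 1.4 kcal/mol lower. In a conductor-like polarizable continuum model of toluene, -77.6 kcal/mol is computed as the reaction energy of the trifluoromethyl member, -78.6 kcal/mol as that of the oxazol-2-yl member; neither is named as the lower, since 1.0 kcal/mol is too close to call. Run the oxazol-2-yl member's reaction forwards and the trifluoromethyl member's backwards, on paper: the energy of that exchange is the oxazol-2-yl member's reaction energy less the trifluoromethyl member's. The step from the gas phase to the conductor-like model of toluene changes the reaction energy of the trifluoromethyl member by -0.9 kcal/mol and that of the oxazol-2-yl member by -0.5 kcal/mol; that takes the difference from -1.4 kcal/mol to -1.0 kcal/mol: a change of 0.4 kcal/mol. For 420 pairs from 327 reactions of the class, by size, reaction energies shift by 0.6 kcal/mol in the median and differences change by 0.2 kcal/mol; eight in ten differences change by no more than 0.6 kcal/mol; for the 264 pairs that can be ranked in the gas phase, the ranking in the conductor-like model of toluene is the same in 237, reversed in none and too close to call in 27; this pair is part of that count. If the pair is a new one of this class, the difference in the gas phase is kept as the estimate in the conductor-like model of toluene, with 0.6 kcal/mol either way covering eight cases out of ten; in 237 of the 264 ranked pairs the lower member stays the same; for a single reaction energy the median shift is 0.6 kcal/mol, two times the difference's 0.2 kcal/mol or more; agreement between the two settings is counted; the accuracy of the continuum model is a separate matter. In this pair the difference changes by 0.4 kcal/mol, within the rule's 0.6 kcal/mol; the ranking that can be given in the gas phase, with the oxazol-2-yl member lower, is too close to call in the conductor-like model of toluene.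

How often such an estimate holds was counted on some computed cases of the class; for further cases it may hold less often.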